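`Cl[C:7]([CH:8]=[CH2:6])=[CH2:4].N#CCOC(=O)[CH:1]=[CH2:5]`

Chlorine sits on C7 of the diene `Cl[C:7]([CH:8]=[CH2:6])=[CH2:4]`, an inner carbon of the diene, directly bonded to the methylene end C4; the other inner carbon, C8, carries only hydrogen, and C6 is the other methylene end. The partner is cyanomethyl acrylate, `N#CCOC(=O)[CH:1]=[CH2:5]`: C1 carries the ester group, whose alcohol side is a cyanomethyl group, and C5 is the bare methylene end of the double bond. Two new single bonds form in this step, C6-C5 and C4-C1, and no bond breaks. C7-C4, C6-C8 and C5-C1 each drop to a single bond, while C8-C7 rises to a double bond. The case to look at has an endo transition state, s-cis at the carbonyl group on C1, and its reacting atoms form a ring of six. What comes out is `N#CCOC(=O)[C@H:1]1[CH2:4][C:7](Cl)=[CH:8][CH2:6][CH2:5]1`, with a new six-membered ring that has the ester group on C1 and chlorine on C7, now a carbon of the ring double bond, with C4 between those two carbons.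

32 reactions that we have computed ourselves make up a card (the numbers of one class's reactions, counted together) of this reaction's class: each is, as drawn, a Diels-Alder reaction; all of them pair itaconic anhydride with a 1-substituted or 2-substituted open-chain diene, or a monosubstituted or 1,1-disubstituted alkene with a 2-substituted one; the card takes, of each reaction, the path that puts the dienophile's carbonyl group on its double bond endo (under the diene, towards its two inner carbons) and places the carbon that bears it 1,3 to the diene's substituted carbon on the new ring. At ωB97M-V/def2-TZVP//B3LYP-D3(BJ)/def2-SVP in the gas phase, all energies are electronic; a barrier counts from the separated molecules. The barriers on the card centre on a median of 17.0 kcal/mol and, for eight of ten, stay between 14.7 kcal/mol and 19.2 kcal/mol. For a member left out, the estimate by the others' median lies 1.8 kcal/mol from its calculated barrier on the mean; it comes within two kcal/mol for 59% of the members. For this reaction the estimate, the median of the other members, is 17.3 kcal/mol. This reaction's calculated barrier is 16.2 kcal/mol. The range of eight in ten of the card's barriers has this one inside it. At 1.1 kcal/mol too high, the estimate's miss is smaller than the card's mean error of 1.8 kcal/mol. The card tells the two forming bonds by their length: in each of its reactions the shorter one and the longer one; at the saddle point, for the shorter forming bond (C6-C5 here) the card's middle eight tenths run from 2.03 Å to 2.13 Å, the card's estimate is 2.09 Å, the calculated length 2.10 Å; for the longer forming bond (C4-C1 here) the card's middle eight tenths run from 2.41 Å to 2.57 Å, the card's estimate is 2.48 Å, the calculated length 2.44 Å.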